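Start with what sits on the reacting atoms in the drawn reaction, `c1ccc([C:9]#[N+:1][CH2-:5])cc1.C[C:8]#[C:6]c1ncco1>>C[C:8]1=[C:6](c2ncco2)[CH2:5][N:1]=[C:9]1c1ccccc1`.

As drawn, from left to right, this step is a 1,3-dipolar cycloaddition of a nitrile ylide to an alkyne.

The ylide `c1ccc([C:9]#[N+:1][CH2-:5])cc1` is a short linear-looking chain as drawn, with a phenyl ring on C9 at one end. A triple bond joins C9 to N1, and N1 carries the formal plus charge. Next to N1 comes C5, a methylene end with two hydrogens and the formal minus charge. The alkyne `C[C:8]#[C:6]c1ncco1` has a different group on each of its two carbons. C8 carries a methyl group. C6 carries an oxazole ring, attached through the ring carbon that lies between the oxazole nitrogen and oxygen. Neither alkyne carbon has a hydrogen on it.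

Two bonds form. In C9-C8, the phenyl-bearing carbon of the ylide joins the methyl-bearing carbon of the alkyne. In C5-C6, the methylene end joins the oxazole-bearing carbon. C8-C6 drops to a double bond. The product `C[C:8]1=[C:6](c2ncco2)[CH2:5][N:1]=[C:9]1c1ccccc1` has a new five-membered ring made of C9, C8, C6, C5 and N1, and it carries no formal charges. In that ring C9 bears the phenyl ring and a double bond to N1, C8 bears the methyl group, C6 bears the oxazole ring, and C5 is a ring methylene.

Gas phase, electronic energies, barriers from the complex of the two partners; the geometries come from B3LYP-D3(BJ)/def2-SVP.

Between B3LYP/def2-SVP and B3LYP-D3(BJ)/def2-SVP this step's barrier moves by -0.5 kcal/mol: from 12.3 kcal/mol to 11.8 kcal/mol.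

Its class, 61 steps computed alike, has a median of -1.7 kcal/mol for that change, with eight of ten from -2.8 kcal/mol to +0.2 kcal/mol: this step lies inside that span.

Here the allowance outweighs the class's median move, -1.7 kcal/mol; what carries over to a next step computed alike is the barrier at B3LYP/def2-SVP plus the class's median, with an allowance of 1.9 kcal/mol, as an estimate of the barrier at B3LYP-D3(BJ)/def2-SVP: it held in eight of ten or more of these steps.

Before anything is added, this step's two barriers stand 0.5 kcal/mol apart; the sum with the median is 10.6 kcal/mol, 1.2 kcal/mol the distance left: within the allowance; for this one step adding the median widens the miss.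

This step is itself among the 61 steps counted.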